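Which bonds change between the labelled atoms in the reaction `COC(=O)c1ccc(C[CH2:4][C:9](=O)[CH:8]=[N+:2]=[N-:7])cc1>>COC(=O)c1ccc(C[CH2:4][CH:8]=[C:9]=O)cc1.[N:2]#[N:7]`, and how high is the barrier of this step?

As drawn, the carbonyl carbon C9 stands between two reacting neighbours, the methylene carbon C4 on one side and the diazo carbon C8 on the other, and it bears the carbonyl oxygen as its third substituent. The step drawn here, read from left to right, is a Wolff rearrangement.

The reactant `COC(=O)c1ccc(C[CH2:4][C:9](=O)[CH:8]=[N+:2]=[N-:7])cc1` is a diazo ketone built on a benzene ring with two substituents in para relation. One substituent is the methyl ester group, which holds no reacting atom. The other is a chain of two methylene groups: the one attached to the ring is unlabelled, and the one attached to the carbonyl carbon is C4. C8 bears one hydrogen, C9 and the diazo nitrogen N2. N2 carries the formal positive charge, and the terminal nitrogen N7 carries the formal negative charge. C8-N2 and N2-N7 are both drawn as double bonds, and C4-C9 and C9-C8 are both drawn as single bonds. C4 and C8 are each bonded to C9 and share no bond with each other.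

Two bonds break and one forms. C8-N2 breaks, and this releases N2 and N7 as dinitrogen, `N#N`, in which the two nitrogen atoms are joined by a triple bond. C4-C9 breaks, and C4-C8 forms as the new carbon-carbon bond. C9-C8 rises to a double bond. The product `COC(=O)c1ccc(C[CH2:4][CH:8]=[C:9]=O)cc1` is a ketene: C9 now bears the oxygen and C8 through two double bonds, and C8 bears the chain through C4 and keeps its one hydrogen.

In this class one molecule passes through the saddle point; level, geometries and harmonic frequencies: B3LYP-D3(BJ)/def2-SVP; an ideal gas, 298.15 K, 1 atm; barriers count from the reactant at its lowest located minimum. The Gibbs free energy of activation is the electronic barrier plus the changes in zero-point energy and thermal enthalpy, plus the entropy term, which is minus the temperature times the change in entropy. In electronic energy 44.1 kcal/mol, in free energy 40.2 kcal/mol: this reaction's correction comes to -3.9 kcal/mol. The entropy term alone comes to -1.0 kcal/mol: a single molecule keeps its translation and nearly all its rotation on the way to the saddle point. 104 reactions counted for the class: a median correction of -4.9 kcal/mol, four in five between -5.6 kcal/mol and -3.6 kcal/mol; here it lies inside that range. What to try on a further reaction of the class: take off 4.9 kcal/mol, allow a margin of 1.3 kcal/mol; at least four cases in five stayed inside that. Here: 39.2 kcal/mol with the median correction, 40.2 kcal/mol by the calculation: 1.0 kcal/mol apart, inside the margin.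

How often such an estimate holds was counted on some computed cases of the class; for further cases it may hold less often.

With the geometries unchanged, a better level, ωB97M-V/def2-TZVP, gives this step an electronic barrier of 35.1 kcal/mol.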